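My reaction as drawn: `O(c1cc2nc([c:9](nc2cc1)[Cl:2])NCc1ccccc1)C.C1CC[NH:8]C1>>C1CC[NH+:8]([c:9]2c(nc3c(n2)ccc(c3)OC)NCc2ccccc2)C1.[Cl-:2]`. Two bonds change. C9-N8 forms. C9-Cl2 breaks. In the substrate, C9 stands in the ring with two nitrogens, beside the carbon that carries the benzylamino group. A methoxy group stands on the benzene ring. The pyrrolidine is a five-membered ring. Its nitrogen, N8, carries one hydrogen. In the product N8 is bonded to C9, keeps that hydrogen and bears a formal positive charge. Chlorine stands apart as chloride. The change drawn is an attack of a neutral amine on a heteroaryl carbon that bears chlorine.

What I want is the barrier of this step. How high is it? Which kind of energy do I quote? Where does the count begin? I take these in turn.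

One convention comes before any number: gas-phase electronic energy is meant, counted from the isolated molecules, where nothing else is named. Both geometries and energies were taken from a neural network potential, OrbMol v2. The computation gives a barrier of 14.3 kcal/mol, in electronic energy, above the isolated molecules. The path was followed from one starting conformer.

Now the kind of energy. I step straight to free energy. The treatment of low modes after Grimme gives each vibration an entropy between that of a harmonic oscillator and that of a free rotor, closer to the rotor the softer the vibration, while zero-point energy and enthalpy stay harmonic. Free energy (Grimme's treatment of low modes, 1 atm and 298 K) in place of electronic energy lifts the barrier from the separate molecules by 15.1 kcal/mol. The step now carries a barrier of 29.4 kcal/mol, in free energy, above the separated molecules.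

Next, the zero. The substrate and the pyrrolidine can be counted apart, or as the pair they form before any bond changes. How far apart do the two zeros lie? The electronic barrier is 10.3 kcal/mol higher from the partners' complex than from the separated molecules. With that zero, the computation gives a barrier of 24.6 kcal/mol, in electronic energy, above the complex of both partners. Its free-energy counterpart is a barrier of 25.3 kcal/mol, in free energy, above the complex of both partners.

Where does the step lead? The step has a reaction energy of -14.6 kcal/mol, in electronic energy, from the first minimum to the last, with the products together as an ion pair (a count that starts at the reactant complex). The potential was trained to match ωB97M-V/def2-TZVPD. The energy of the saddle point was lowered by three tenths of a kcal/mol, a correction fitted to DFT on steps of this kind.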